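`C[Si](C)(C)[N:6]=[N+:7]=[N-:3].c1coc(C[C:8]#[CH:5])n1`

Two partners meet in every member of this series, and the groups on the reacting atoms can be read off the drawing. The alkyne `[CH:5]#[C:8]Cc1ncco1` stays the same throughout: its terminal carbon C5 bears hydrogen, and its internal carbon C8 bears a methylene group joined to the oxazole ring. The azide carries the group that varies, on N6, while N3 is the free end of the azide chain and N7 stands between them. The trimethylsilyl member shows the change as drawn: `C[Si](C)(C)[N:6]=[N+:7]=[N-:3].c1coc(C[C:8]#[CH:5])n1>>C[Si](C)(C)[n:6]1[n:7][n:3][cH:5][c:8]1Cc1ncco1`. Bonds N3-C5 and N6-C8 form, and the reacting atoms make a ring of five atoms at the transition state. In the product, the group on N6 and the methylene group on C8 sit on neighbouring ring atoms.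

The four azides differ in the atom bonded to N6. In `C[Si](C)(C)[N:6]=[N+:7]=[N-:3]` that atom is silicon, bearing three methyl groups, and in `CS(=O)(=O)[N:6]=[N+:7]=[N-:3]` it is sulfur, bearing two oxygens and a methyl group. In `N#CC[N:6]=[N+:7]=[N-:3]` it is a saturated carbon that bears the cyano group, and in `[N-:3]=[N+:7]=[N:6]c1ccc(C(F)(F)F)cc1` it is a carbon of a benzene ring with the trifluoromethyl group at the para position. Two members place a heteroatom on N6 and two place a carbon there.

The forecaster reasoned that the filled orbital of the alkyne would be the more reactive side of the pairing. The barrier should fall as the azide becomes more electron-poor and easier to bend toward the alkyne. The methylsulfonyl group should pull density strongly out of the dipole, and this member should have the lowest barrier. The 4-(trifluoromethyl)phenyl group should also withdraw density, and the forecaster expected that member next despite some cost in distortion. The cyanomethyl group should withdraw through its saturated carbon alone, and the forecaster expected that member after it. The trimethylsilyl group should push density onto N6, and the forecaster expected the highest barrier there.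

Energies now enter the account. Unless something else is named, an energy here is an electronic energy at ωB97M-V/def2-TZVP on geometries from B3LYP-D3(BJ)/def2-SVP in the gas phase and a barrier is counted from the separated molecules. The blind forecast that the barriers would rise in the order the methylsulfonyl member, the 4-(trifluoromethyl)phenyl member, the cyanomethyl member and the trimethylsilyl member does not hold: in rising order of the barrier in electronic energy above the separated molecules at ωB97M-V/def2-TZVP//B3LYP-D3(BJ)/def2-SVP in the gas phase: the cyanomethyl member, 15.4 kcal/mol; the methylsulfonyl member, 16.8 kcal/mol, and the 4-(trifluoromethyl)phenyl member, 17.1 kcal/mol, about the same; the trimethylsilyl member, 19.5 kcal/mol. Across the series the calculation finds a range of 4.1 kcal/mol between the lowest and the highest value of the barrier in electronic energy above the separated molecules at ωB97M-V/def2-TZVP//B3LYP-D3(BJ)/def2-SVP in the gas phase in the series.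

The reaction energy is the first quantity to set beside the barriers. In rising order of the reaction energy in electronic energy between the separate, relaxed molecules of the two sides at ωB97M-V/def2-TZVP//B3LYP-D3(BJ)/def2-SVP in the gas phase: the cyanomethyl member, -77.6 kcal/mol; the 4-(trifluoromethyl)phenyl member, -72.5 kcal/mol; the trimethylsilyl member, -69.8 kcal/mol, and the methylsulfonyl member, -69.6 kcal/mol, about the same. Does the reaction energy go along with the barrier here? Among the four members, in every pair that differs in both, the lower barrier in electronic energy above the separated molecules at ωB97M-V/def2-TZVP//B3LYP-D3(BJ)/def2-SVP in the gas phase goes with the lower reaction energy between the separate, relaxed molecules of the two sides; in one further pair the barrier differs though the reaction energy does not.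

Charges come next. Charges are IAO charges and bond orders are Wiberg bond orders in the IAO basis, at B3LYP-D3(BJ)/def2-SVP. The optimised structures carry -0.22 e on N6 at the transition state of the cyanomethyl member and -0.20 e on N6 at the transition state of the 4-(trifluoromethyl)phenyl member. Beside these stand -0.45 e on N6 at the transition state of the trimethylsilyl member and -0.47 e on N6 at the transition state of the methylsulfonyl member. Does the charge on N6 go along with the barrier? Among the four members, in every pair that differs in both, the lower barrier in electronic energy above the separated molecules at ωB97M-V/def2-TZVP//B3LYP-D3(BJ)/def2-SVP in the gas phase goes with the less negative charge on N6 at the transition state; in two further pairs the barrier differs though that charge does not.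

N3 offers a second charge to compare. In rising order of the charge on N3 at the transition state: the trimethylsilyl member, -0.18 e; the cyanomethyl member, -0.13 e, and the 4-(trifluoromethyl)phenyl member, -0.12 e, and the methylsulfonyl member, -0.11 e, about the same.

The two new bonds remain to be examined. The transition state is early in all four members. In rising order of the length of N6-C8 at the transition state: the trimethylsilyl member, 2.20 Å, and the cyanomethyl member, 2.22 Å, and the methylsulfonyl member, 2.22 Å, about the same; the 4-(trifluoromethyl)phenyl member, 2.27 Å. In rising order of the length of N3-C5 at the transition state: the 4-(trifluoromethyl)phenyl member, 2.08 Å, and the trimethylsilyl member, 2.08 Å, and the methylsulfonyl member, 2.11 Å, about the same; the cyanomethyl member, 2.15 Å. The progress of these bonds can also be compared within a member. N3-C5 and N6-C8 are about equally far along at the transition state of the trimethylsilyl member, and at the transition state of the cyanomethyl member, N3-C5 and N6-C8 are about equally far along.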